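Let us put the structures on the board and read them slowly: `Fc1cccc([N:3]=[N+:9]=[N-:1])c1.O=C[CH:2]=[CH2:5]>>O=C[C@H:2]1[N:1]=[N:9][N:3](c2cccc(F)c2)[CH2:5]1`. On the left stands the azide `[N-:1]=[N+:9]=[N:3]c1cccc(F)c1`. Its three nitrogens run in a chain: N3 carries the aryl ring with its fluorine, N9 in the middle bears the formal positive charge, and N1 at the end bears the formal negative charge and has no other substituent. Beside it stands the alkene `[CH2:5]=[CH:2]C=O`. There C2 carries the aldehyde group, and C5 is a methylene end. One alkene carbon has the carbonyl group on it, and the other carries two hydrogens.

The step drawn here, read from left to right, is a 1,3-dipolar cycloaddition of an azide to an alkene. As drawn, two bonds form: N3-C5 and N1-C2. N3-N9 drops to a single bond, and so does C5-C2. What we get is `O=C[C@@H:2]1[CH2:5][N:3](c2cccc(F)c2)[N:9]=[N:1]1`, a five-membered ring of N1, N9, N3, C5 and C2, with the aldehyde group on C2 and the aryl ring on N3.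

We fix our terms: the level is B3LYP-D3(BJ)/def2-SVP in the gas phase, the energies are given in electronic energy and a barrier is counted from the complex of the two partners, unless something else is named. For the bonds, the bond orders are of Wiberg's kind, in the IAO basis.

Our eyes go to the two pairs that must join, N3 with C5 and N1 with C2. 3% into the stretch of the path in which the bonds change, the electronic energy at B3LYP-D3(BJ)/def2-SVP in the gas phase stands at 7.9 kcal/mol above the complex of the two partners; N3-C5 is 2.47 Å long (bond order 0.08), N1-C2 is 2.75 Å long (0.04).

Where does the transition state lie on this stretch? 46% of the stretch of the path in which the bonds change lies before the transition state. How far have the two forming bonds come there, by their bond orders? The two forming bonds have made 35% of their change in bond order at the transition state, on average: by that measure (under 40% early, over 60% late) it is early; where it lies on the way, in per cent of the stretch, is another measure. Along the path the bonds change in one stage.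

At that saddle point the reacting atoms form a ring of five atoms, and the arrangement is s-cis: the non-reacting carbonyl group on C2 has its oxygen on the same side of its bond to C2 as the double bond C5-C2.

How high does this transition state stand? The climb comes out as a barrier of 16.3 kcal/mol at B3LYP-D3(BJ)/def2-SVP in the gas phase, in electronic energy, above the complex of the two partners. Next to it we set a barrier of 19.8 kcal/mol at ωB97M-V/def2-TZVP//B3LYP-D3(BJ)/def2-SVP in the gas phase, in electronic energy, above the complex of the two partners.

We go on over the saddle point and return to the same pairs of atoms, N3 with C5 and N1 with C2. 97% into the stretch of the path in which the bonds change, the electronic energy at B3LYP-D3(BJ)/def2-SVP in the gas phase stands at 12.4 kcal/mol below the complex of the two partners; N3-C5 is 1.52 Å long (bond order 0.92), N1-C2 is 1.65 Å long (0.87). From the point at 97% of that stretch the energy has 7.8 kcal/mol yet to fall to the minimum at the product end of the path. For the step we have a -20.2 kcal/mol reaction energy at B3LYP-D3(BJ)/def2-SVP in the gas phase, in electronic energy, between the minima at the two ends of the path.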